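Which bonds have to be made and broken here, and between which labelled atoms? You read that off the drawing: `COC(=O)[C:4](/[CH:8]=[N:5]/COC(C)=O)=[N+:9]=[N-:7]>>COC(=O)[c:4]1[cH:8][n:5](COC(C)=O)[n:7][n:9]1`. The step drawn here, read from left to right, is a ring closure of an alpha-diazoimine to a 1,2,3-triazole.

N5-N7 is the one new bond of the product side, and no bond breaks outright. What do you have on the left? An open chain, with a diazo group at one end, N9 inner and N7 terminal, and an imine at the other, its double bond running from C8 to N5. N9 carries a formal positive charge and N7 a formal negative one.

What do you have on the right? A neutral five-membered ring of three nitrogens and two carbons. Closing N5-N7 joins the two ends of the chain. N5 has three bonded neighbours on the right, where the left side gives it two, and N7 has two, where the left side gives it one.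

Where do the drawn double bonds go? Write the ring with alternating bonds: N5-C8 and C4-N9 each drop to a single bond and C8-C4 rises to a double bond.

And what sits at the reacting atoms? C4 bears a methyl ester, C8 bears one hydrogen, and N5 bears an acetoxymethyl group.

Throughout this class one molecule becomes another; the level is B3LYP-D3(BJ)/def2-SVP in the gas phase, for geometries and harmonic frequencies too; the two reaction energies told here are taken between the reactant and the product, each at its lowest located minimum, as the product side's energy less the reactant side's. This step's reaction energy is -15.5 kcal/mol in electronic energy and -13.4 kcal/mol with zero-point energy: a correction of +2.1 kcal/mol. Every vibration keeps some energy even at absolute zero, its zero-point energy; the number of molecules stays the same, so no free motion is traded for vibration: the correction comes from vibrations that have grown stiffer or softer. Whatever the class, over 14,077 computed steps in which one molecule becomes another, the largest with 26 non-hydrogen atoms, the median correction is 0.0 kcal/mol, four in five from -0.9 kcal/mol to +1.8 kcal/mol; a step of an unknown class can go by its electronic reaction energy alone, give or take 1.8 kcal/mol. Within the class, over 92 counted steps, the correction has its median at +2.1 kcal/mol; +1.8 kcal/mol to +2.5 kcal/mol holds four of five; the step told here stands inside that range. To estimate the reaction energy with zero-point energy of a further step of this class, add 2.1 kcal/mol to its electronic reaction energy and allow 0.4 kcal/mol (how far that range reaches from its median); the two margins come from how far the corrections scatter; the error of the level itself is in neither. On this step the coarser rule adds nothing: -15.5 kcal/mol against -13.4 kcal/mol computed, 2.1 kcal/mol apart, outside the coarser rule's margin of 1.8 kcal/mol. The class's rule on this step: -15.5 kcal/mol plus 2.1 kcal/mol gives -13.4 kcal/mol, which is the computed value to the tenth; here the class's rule comes nearer.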